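`N#CC[N:8]=[N+:9]=[N-:7].CC(=O)c1ccc([C:2]#[CH:6])cc1`

Notes to self, azide plus alkyne. Reading the drawing from the azide end: N8 is the nitrogen that carries the carbon chain, a methylene group with a cyano group on it. The methylene carbon stands between N8 and the cyano group, so the cyano group is one atom removed from the reacting nitrogen. N9 is the middle nitrogen of the azide, with the formal positive charge, and N7 is the terminal nitrogen, with the formal negative charge. On the other partner, C2 is the inner alkyne carbon, bonded straight to a benzene ring that has an acetyl group in the para position. C6 is the outer alkyne carbon and bears only its hydrogen. So N8 and N7 are the two ends of the azide chain, and C6 and C2 are the two ends of the triple bond.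

The whole thing as drawn: `N#CC[N:8]=[N+:9]=[N-:7].CC(=O)c1ccc([C:2]#[CH:6])cc1>>CC(=O)c1ccc(-[c:2]2[n:7][n:9][n:8](CC#N)[cH:6]2)cc1`.

The step drawn here, read from left to right, is a 1,3-dipolar cycloaddition of an azide to an alkyne.

Two bonds form, N8-C6 and N7-C2. The product has a five-membered ring with three nitrogens and two carbons in it. C6-C2 is drawn as a triple bond in the alkyne and stands inside that ring in the product; N9-N7 is drawn double in the azide and stands in the ring too. The acetyl group and the cyano group are drawn alike on both sides, and the two separate molecules on the left are one molecule on the right.

On to the path itself. Unless the sentence names something else, read every energy as electronic energy at B3LYP-D3(BJ)/def2-SVP in the gas phase and every barrier as measured from the complex of the two partners. Bond orders are Wiberg bond orders in the IAO basis.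

What do the N8-C6 and N7-C2 distances look like on the climb? At 25% of the stretch of the path in which the bonds change, the electronic energy at B3LYP-D3(BJ)/def2-SVP in the gas phase is 20.0 kcal/mol above the complex of the two partners, with N8-C6 at 2.19 Å (bond order 0.25), N7-C2 at 2.31 Å (0.22).

Where does the transition state lie? The transition state comes at 29% of the stretch of the path in which the bonds change.

How high is it? The calculation finds a barrier that comes to 20.2 kcal/mol above the complex of the two partners, in electronic energy at B3LYP-D3(BJ)/def2-SVP in the gas phase. Right beside it stands a barrier that comes to 24.0 kcal/mol above the complex of the two partners, in electronic energy at ωB97M-V/def2-TZVP//B3LYP-D3(BJ)/def2-SVP in the gas phase.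

How far have the bond changes come at that point? Judged by how far the bond changes have come at the transition state, 21% on average (under 40% early, over 60% late), the transition state is early; the per cent of the stretch says where it lies on the way, which is another measure. The path has a single stage.

And the same two distances once the top is passed? At 49% of the stretch of the path in which the bonds change, the electronic energy at B3LYP-D3(BJ)/def2-SVP in the gas phase is 13.6 kcal/mol above the complex of the two partners, with N8-C6 at 1.94 Å (bond order 0.58), N7-C2 at 2.02 Å (0.54).

From the point at 49% of that stretch the energy has 82.6 kcal/mol yet to fall to the minimum at the product end of the path. Next comes a reaction energy that comes to -69.0 kcal/mol between the minima at the two ends of the path, in electronic energy at B3LYP-D3(BJ)/def2-SVP in the gas phase.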